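`Br[C:6]([CH:2]=[CH2:7])=[CH2:1].CCOC(=O)C[CH:5]=[O:4]`

The diene `[CH2:7]=[CH:2][C:6](=[CH2:1])Br` carries bromine on C6, the carbon next to the methylene end C1, and its other end is the methylene C7. Each aldehyde partner offers its carbonyl carbon C5 and its oxygen O4, and the one change between the two reactions lies in the chain on C5. In the ethoxycarbonyl member the aldehyde is `CCOC(=O)C[CH:5]=[O:4]`: one methylene joins C5 to the ester group. In the benzyl member it is `[O:4]=[CH:5]CCc1ccccc1`: two methylenes join C5 to a phenyl ring. Both chains begin with a methylene on C5, an atom that gains a bond, and they part one atom beyond that methylene, further off from the reacting atoms. For the ethoxycarbonyl member the reaction as drawn is `Br[C:6]([CH:2]=[CH2:7])=[CH2:1].CCOC(=O)C[CH:5]=[O:4]>>CCOC(=O)C[C@@H:5]1[CH2:1][C:6](Br)=[CH:2][CH2:7][O:4]1`. In both members C1-C5 forms and C7-O4 forms. Each product is a six-membered ring with one oxygen in it, and the chain stays on that ring as a substituent.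

From the structures the forecaster reasoned that the ester group would pull electron density away from C5 through its one methylene. It expected that pull to lower the acceptor level of the carbonyl and to make C5 more electrophilic. The forecaster argued that this should ease formation of the carbon-carbon bond. The remote phenyl ring should have little polar influence on the carbonyl. The forecaster judged that contacts of either side chain with the diene would offset part of this effect. It concluded that the ethoxycarbonyl member would have the lower barrier, and that those contacts would narrow the gap.

Unless something else is named, an energy here is an electronic energy at ωB97M-V/def2-TZVP on geometries from B3LYP-D3(BJ)/def2-SVP in the gas phase and a barrier is counted from the separated molecules. The blind forecast that the ethoxycarbonyl member would have the lower barrier holds: the barrier in electronic energy above the separated molecules at ωB97M-V/def2-TZVP//B3LYP-D3(BJ)/def2-SVP in the gas phase for the benzyl member, 25.2 kcal/mol, is higher than that for the ethoxycarbonyl member, 21.2 kcal/mol. On the size of the separation, the blind forecast of 1.5 kcal/mol for the gap by which the ethoxycarbonyl member would lie below the other, both barriers taken in electronic energy above the separated molecules at ωB97M-V/def2-TZVP//B3LYP-D3(BJ)/def2-SVP in the gas phase, came out 2.5 kcal/mol too small. The barrier in electronic energy above the separated molecules at ωB97M-V/def2-TZVP//B3LYP-D3(BJ)/def2-SVP in the gas phase of the ethoxycarbonyl member lies 4.0 kcal/mol below that of the benzyl member.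

Turning to the transition states, the reacting atoms form a ring of six atoms in each member, and the shape is endo. The chain stands on C5. The bond to ask about now is C1-C5. In the calculation, C1-C5 at the transition state of the ethoxycarbonyl member, 2.04 Å, is shorter than that bond at the transition state of the benzyl member, 2.09 Å. At the oxygen end of the ring, C7-O4 at the transition state of the ethoxycarbonyl member, 2.03 Å, is longer than that bond at the transition state of the benzyl member, 1.98 Å. Bond orders are Wiberg bond orders in the IAO basis, at B3LYP-D3(BJ)/def2-SVP. As for how far each forming bond has come, the two members are about the same in the share of its change in bond order that C1-C5 has made and the share of its change in bond order that C7-O4 has made, all at the transition state. Along the path, the transition state is central in both members. Where the step ends, the reaction energy in electronic energy between the separate, relaxed molecules of the two sides at ωB97M-V/def2-TZVP//B3LYP-D3(BJ)/def2-SVP in the gas phase for the benzyl member, -30.0 kcal/mol, and that for the ethoxycarbonyl member, -30.8 kcal/mol, are about the same. For comparison, the barrier in electronic energy above the separated molecules at B3LYP-D3(BJ)/def2-SVP in the gas phase for the benzyl member, 19.3 kcal/mol, is higher than that for the ethoxycarbonyl member, 15.1 kcal/mol.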